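Start with what you can read off the drawing: `C=C/[CH:9]=[N+:2](/C)[CH2-:1].COCC[C:6]#[CH:8]>>C=C[C@@H:9]1[N:2](C)[CH2:1][C:6](CCOC)=[CH:8]1`. On one side stands `C=C/[CH:9]=[N+:2](/C)[CH2-:1]`, with a vinyl group on C9, a methyl group on N2 and a methylene end at C1. On the other side stands a terminal alkyne, and C8 carries only its hydrogen. Which atom carries the group we vary? C6, and C6 gains a bond in this step. C9-C8 forms, C1-C6 forms, and a ring of five atoms closes through N2.

Now the change itself. In the methoxymethyl member, the one drawn above, C6 carries a chain of two methylene carbons that ends in a methoxy oxygen. In the methoxycarbonyloxy member, `[CH:8]#[C:6]COC(=O)OC`, C6 carries one methylene carbon, and that carbon holds the oxygen of a carbonate. Everything else in the two reactions is the same.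

What would you expect from the structures alone? The forecaster reasoned that the barrier would depend mainly on how low the empty orbital of the alkyne lay. The forecaster argued that the carbonate oxygen would pull electron density through its one saturated carbon away from C6 and C8. It judged that the more remote ether oxygen would leave a chain acting much like plain alkyl. It reasoned that the polar carbonyl might add some electrostatic stabilization at the transition state. The forecaster concluded that the carbonate alkyne would be the better acceptor and that the methoxycarbonyloxy member would have the lower barrier. It estimated how wide the gap between the two barriers would be.

Unless something else is named, barriers are counted from the separated molecules and given in electronic energy, in the gas phase, at ωB97M-V/def2-TZVP//B3LYP-D3(BJ)/def2-SVP. The ordering of the two members: the blind forecast that the methoxycarbonyloxy member would have the lower barrier holds: the barrier in electronic energy above the separated molecules at ωB97M-V/def2-TZVP//B3LYP-D3(BJ)/def2-SVP in the gas phase for the methoxycarbonyloxy member, -1.6 kcal/mol, is lower than that for the methoxymethyl member, 4.3 kcal/mol. Now set the two members side by side: the barrier in electronic energy above the separated molecules at ωB97M-V/def2-TZVP//B3LYP-D3(BJ)/def2-SVP in the gas phase of the methoxycarbonyloxy member lies 5.9 kcal/mol below that of the methoxymethyl member. As for the width of the gap, the blind forecast of 1.5 kcal/mol for the gap by which the methoxycarbonyloxy member would lie below the other, both barriers taken in electronic energy above the separated molecules at ωB97M-V/def2-TZVP//B3LYP-D3(BJ)/def2-SVP in the gas phase, came out 4.4 kcal/mol too small.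

Next, open up the two transition states, one member at a time. The charges are IAO charges and the bond orders are of Wiberg's kind, in the IAO basis, at B3LYP-D3(BJ)/def2-SVP. The group stands on C6. The next bond to ask about is C1-C6, the new bond at that carbon, and beside it you watch C9-C8. How far has each come? C1-C6 and C9-C8 are about equally far along at the transition state of the methoxymethyl member. At the transition state of the methoxycarbonyloxy member, C1-C6 and C9-C8 are about equally far along. How evenly do the two bonds change? The synchronicity at the transition state of the methoxymethyl member, 0.89, is smaller than that at the transition state of the methoxycarbonyloxy member, 0.95.

Now turn to C8, the alkyne carbon that holds the hydrogen. The charge on C8 at the transition state of the methoxymethyl member, -0.28 e, is more negative than that at the transition state of the methoxycarbonyloxy member, -0.24 e. What about the other reacting carbons and the progress of the bonds? The two members are about the same in the mean share of their change in bond order that the two forming bonds have made, the charge on C9, the charge on C1 and the charge on C6, all at the transition state. Where does each transition state stand on the path? The transition state is early in both members.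

And where does the step end? The reaction energy in electronic energy between the separate, relaxed molecules of the two sides at ωB97M-V/def2-TZVP//B3LYP-D3(BJ)/def2-SVP in the gas phase for the methoxycarbonyloxy member, -85.0 kcal/mol, is lower than that for the methoxymethyl member, -81.0 kcal/mol. Last, for a second look at the barriers, the barrier in electronic energy above the separated molecules at B3LYP-D3(BJ)/def2-SVP in the gas phase for the methoxycarbonyloxy member, -3.3 kcal/mol, is lower than that for the methoxymethyl member, 2.1 kcal/mol.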